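I start with what the two paths share. Both run through this reaction as drawn: `CC(=O)N(C)[C:7]1=[C:3](C)[CH2:2][S@:1](=O)[O:6][CH2:4]1>>CC(=O)N(C)[C:7]([C:3](C)=[CH2:2])=[CH2:4].O=[S:1]=[O:6]`. I read the ring atom by atom. S1 carries an exocyclic oxygen and is bonded to C2 and to O6. O6 is bonded to C4, C4 to C7, C7 to C3, and C3 back to C2. That makes a ring of six atoms. C3 holds a methyl group. C7 holds a nitrogen, and that nitrogen bears a methyl group and an acetyl group. The one double bond in the ring is C3-C7.

Now I mark the bond changes. Two bonds break: C2-S1 and C4-O6. Sulfur dioxide leaves, carrying S1, O6 and the exocyclic oxygen. C2-C3 rises to a double bond. C7-C4 rises to a double bond. C3-C7 drops to a single bond. O6-S1 gains double-bond character. What stays behind is the diene `C=C(C)C(=C)N(C)C(C)=O`, beside `O=S=O`.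

So where is the fork? The bonds give me none, as they are the same on both paths. The paths go by two names, endo and exo. The endo path starts from `CC(=O)N(C)[C:7]1=[C:3](C)[CH2:2][S@:1](=O)[O:6][CH2:4]1`. The exo path starts from `CC(=O)N(C)[C:7]1=[C:3](C)[CH2:2][S@@:1](=O)[O:6][CH2:4]1`. I compare the two drawings and find one change, the handedness at S1, but that is not the fork: the two are mirror images, and either enantiomer can take either path. Everything else is drawn alike. The fork lies in the shape of the transition state, endo or exo. In both paths the reacting atoms form a ring of six atoms at the transition state.

I write down what is open. Where on the path does each transition state stand? How far have C2-S1 and C4-O6 come there? How high is each barrier? How evenly do the bond changes run in each path? What separates the reactant from the products in energy?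

I take position on the path. I need a measure of how far a bond has changed, and I fix it now: bond orders are Wiberg bond orders in the IAO basis, at B3LYP-D3(BJ)/def2-SVP. With that measure in hand, the transition state is central in both paths. Now I set the two breaking bonds of the endo and exo saddle points side by side. The two paths are about the same in the mean share of their change in bond order that the two breaking bonds have made, the share of its change in bond order that C2-S1 has made and the share of its change in bond order that C4-O6 has made, all at the transition state. I commit to that and leave those bonds there.

Next come the energies, and I fix their convention once: unless something else is named, barriers are counted from the reactant at its lowest located minimum and given in electronic energy, in the gas phase, at ωB97M-V/def2-TZVP//B3LYP-D3(BJ)/def2-SVP. Each path has its barrier, and I put the two in one line. In the calculation, from the exo path to the endo path the barrier in electronic energy above the reactant at its lowest located minimum at ωB97M-V/def2-TZVP//B3LYP-D3(BJ)/def2-SVP in the gas phase goes down by 5.2 kcal/mol, from 29.4 kcal/mol to 24.2 kcal/mol. For the fork itself, the endo path is favoured over the exo path, of the paths computed.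

What sets the two transition states apart? One measure remains open. Synchronicity is the measure I take for how evenly the bond changes run at a saddle point. Here, the synchronicity at the exo transition state, 0.96, is larger than that at the endo transition state, 0.89.

Now I turn to the products. Both paths end in the same diene and the same sulfur dioxide. For the two sides of each reaction, the reaction energy in electronic energy between the separate, relaxed molecules of the two sides at ωB97M-V/def2-TZVP//B3LYP-D3(BJ)/def2-SVP in the gas phase on the exo path, 10.7 kcal/mol, and that on the endo path, 10.8 kcal/mol, are about the same. The small gap between them can only come from the conformers computed.

One last pair of barriers remains: the barrier in electronic energy above the reactant at its lowest located minimum at B3LYP-D3(BJ)/def2-SVP in the gas phase on the endo path, 20.2 kcal/mol, is lower than that on the exo path, 25.0 kcal/mol.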